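What could a forecaster see here, and what was out of sight? In view were the two drawn structures, `C[C:3](=O)[C@H:6](N)/[CH:8]=[CH:9]\C` and `C[C:3](=O)[C@@H:9](C)/[CH:8]=[CH:6]\N`, the list of bonds that change, and the method. Out of sight was every number of the calculation.

The structures themselves say this much. C3 is the carbonyl carbon of an acetyl group. In the reactant it is bonded to C6, which also bears the amino group. C6 is joined to C8, and C8 is joined to C9, which bears a methyl group. In the step C6-C3 breaks and C3-C9 forms. C6-C8 rises to a double bond, and C8-C9 drops to a single bond. The carbonyl oxygen is bonded to C3 alone on both sides of the arrow. The reacting atoms C3, C6, C8 and C9 close a ring of four atoms at the saddle point.

How did the reasoning run from there? The forecaster pictured the acetyl carbon migrating across the three-carbon unit with both partial bonds stretched. It reasoned that the amino group could support positive charge on the three-carbon fragment, and that the carbonyl group could take up the complementary negative charge. The forecaster thought that this polarisation would ease the climb compared with a plain hydrocarbon shift. It still expected a price for switching two bonds with almost no bonding in between. The forecaster judged the product to be somewhat more stable than the reactant, so that the saddle point should lie near the middle of the path. It expected the carbon bearing the amino group to let go readily, so that the breaking bond should be somewhat more stretched than the forming one.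

What has to be known before anything else? The geometry at the saddle point. The breaking bond starts with C6-C3 at 1.55 Å at the reactant end of the path, and the optimised saddle point has C6-C3 at 2.15 Å at the transition state. On this distance, the forecast of 2.25 Å for C6-C3 came out 0.10 Å too long, which counts as a hit. The new bond ends with C3-C9 at 1.53 Å at the product end of the path, and on the way there the calculation finds C3-C9 at 2.26 Å at the transition state. The forecast of 2.15 Å for C3-C9 came out 0.11 Å too short, which counts as a hit. Set side by side, C3-C9 at the transition state, 2.26 Å, is longer than C6-C3, 2.15 Å. So the forecast that the breaking bond would be more stretched than the forming one does not hold.

Lengths alone do not say how much bonding is left, and that calls for a convention: charges are IAO charges and bond orders are Wiberg bond orders in the IAO basis, at B3LYP-D3(BJ)/def2-SVP. The saddle point carries a C6-C3 bond order of 0.29 at the transition state and a C3-C9 bond order of 0.29. How far along is each bond? C6-C3 stands at 70% of its change in bond order, and C3-C9 stands at 30% of its change in bond order. In the calculation along the path C3-C9 lags behind C6-C3, while along the path the bonds change in one stage. The two bonds of the three-carbon unit show a C6-C8 bond order of 1.15 at the transition state and a C8-C9 bond order of 1.21. Where does that place the saddle point on the path? On average the two forming and breaking bonds stand at 50% of their change in bond order. As to the position, the blind forecast that the transition state would be central holds: the transition state is central.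

Where does the charge sit? The migrating carbon has 0.37 e on C3 at the reactant end of the path and 0.32 e on C3 at the transition state. The carbon it leaves has -0.05 e on C6 at the reactant end of the path and -0.04 e on C6 at the transition state. The carbon it moves to has -0.12 e on C9 at the reactant end of the path and -0.23 e on C9 at the transition state.

The remaining questions are about energy, and they need their own convention: energies are given in electronic energy at ωB97M-V/def2-TZVP//B3LYP-D3(BJ)/def2-SVP in the gas phase, unless something else is named, and a barrier is counted from the minimum at the reactant end of the path. Which end of the path is the more stable one? The computed answer is a reaction energy of -8.0 kcal/mol in electronic energy between the minima at the two ends of the path at ωB97M-V/def2-TZVP//B3LYP-D3(BJ)/def2-SVP in the gas phase. How high is the climb? For this step the calculation gives a barrier in electronic energy above the minimum at the reactant end of the path at ωB97M-V/def2-TZVP//B3LYP-D3(BJ)/def2-SVP in the gas phase that comes to 60.2 kcal/mol. For the height, the blind forecast of 36.0 kcal/mol for the barrier in electronic energy above the minimum at the reactant end of the path at ωB97M-V/def2-TZVP//B3LYP-D3(BJ)/def2-SVP in the gas phase came out 24.2 kcal/mol too low.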